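Groups flanking the moving bond come first, starting with `O=C(O)[C@@H]1CCCN(CCC/[CH:1]=[CH:12]/[c:9]2[c:10](-[c:6]3[cH:3]ccc[c:4]3[F:8])[cH:13]cc[cH:11]2)C1`, compound P, where C10-C6 links a benzene ring to a fluorinated benzene ring. Of the four atoms beside the axis of compound P, C13 bears a hydrogen, C9 bears an alkene or imine carbon, C3 bears a hydrogen and C4 bears a fluorine. Next comes `O=C(O)[C@H]1CNC[C@@H](CN/N=[CH:22]/[c:14]2sc[cH:21][c:15]2-[c:18]2[c:17](F)cc(F)c[cH:20]2)C1`, compound Q, where C15-C18 links a thiophene ring to a benzene ring carrying a pair of fluorines. Of the four atoms beside the axis of compound Q, C14 bears an alkene or imine carbon, C21 bears a hydrogen, C17 bears a fluorine and C20 bears a hydrogen. The source of the coordinates and energies is OrbMol v2 (a neural network potential). At the moving part the pair share one pattern: a ring holding an unsaturated side chain on one end of the bond, and a fluorinated benzene ring on the other. What differs there is the ring holding that chain, a benzene in compound P and a thiophene in compound Q, where C14 is bonded to the ring sulfur. In each the step is a biaryl-type turn through the plane. Both side chains end at a piperidine ring bearing a carboxylic acid. These molecules differ in more than the groups beside the axis. Compound P reaches its piperidine at the ring nitrogen, through the alkene C1-C12 and a chain of methylene groups, while compound Q reaches a ring carbon through a hydrazone, with C22 as the imine carbon.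

Now compound P, with a label check before the geometry: H12 sits on C12, H3 on C3, H13 on C13 and F8 on C4. At the saddle point C9 of compound P faces C3 and C13 faces C4. In the form it leaves the twist about C10-C6 of compound P is about 60°, at the transition state 3°, in the form it reaches about 55°. The torsion angle C9-C10-C6-C4 of compound P measures 175° at the saddle. At the transition state, where C9 of compound P meets C3, H12···H3 is down to 2.05 Å. Where C13 of compound P passes C4, H13···F8 closes to 1.95 Å at the saddle. At the saddle point C10-C6 of compound P comes to 1.51 Å; it is 1.49 Å in the form it leaves and 1.49 Å in the form it reaches. The angle C9-C10-C6 of compound P moves from 123° through 124° at the saddle to 121°. The group joined through C12-C9 of compound P turns as well. Barriers count from the first minimum, in gas-phase electronic energy. Compound P passes through a saddle point 15.2 kcal/mol above the start for compound P. Each barrier comes from one starting conformer only. The second minimum of compound P sits 3.7 kcal/mol above the first. That leaves a return barrier of compound P of 11.5 kcal/mol. The potential approximates ωB97M-V with def2-TZVPD.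

On to compound Q, where H22 sits on C22 and H20 on C20. Going through the plane brings C14 of compound Q past C20 and C21 past C17. In the form it leaves the twist of one ring against the other of compound Q is about 50°, at the saddle point 9°, in the form it reaches about 55°. Where C14 of compound Q passes C20, H22···H20 closes to 1.96 Å at the transition state. C22-C14 of compound Q turns as well on the way. The thiophene compound crosses a 9.0 kcal/mol barrier for compound Q. The end of compound Q lies 1.1 kcal/mol above the start. A single saddle point was located in each molecule, and others may exist. Now set the pair side by side. The barrier of compound P is 6.2 kcal/mol higher than that of compound Q.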